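In `Clc1ccccc1/[CH:5]=[CH:2]/[CH2:4][O:9][C:3]#[N:8]>>Clc1ccccc1[C@H:5]([N:8]=[C:3]=[O:9])[CH:2]=[CH2:4]` the bond to be made is N8-C5 and the bond to be broken is O9-C4. The reactant, `[N:8]#[C:3][O:9][CH2:4]/[CH:2]=[CH:5]/c1ccccc1Cl`, is best read as a row of atoms. The aryl ring, with its chlorine ortho to the side chain, carries C5. C5 is doubly bonded to C2, and C2 is singly bonded to the methylene carbon C4. C4 is bonded to O9, O9 carries C3, and C3 is triply bonded to N8, so C3 and N8 make up a cyano group on oxygen. The two ends of this row are C5 and N8, and the new bond joins exactly these ends. In the product, `[CH2:4]=[CH:2][C@@H:5]([N:8]=[C:3]=[O:9])c1ccccc1Cl`, the link between the three-carbon unit and the unit of N8, C3 and O9 runs through N8 at C5, where the reactant has it through O9 at C4. The carbons C5, C2 and C4 stay connected in the same sequence, and their double bond changes position: C4-C2 rises to a double bond, and C2-C5 drops to a single bond, which leaves a terminal vinyl group on C5. The unit of N8, C3 and O9 also stays connected: N8-C3 drops to a double bond, C3-O9 rises to a double bond, and an isocyanate group results, bound through N8. C5 now bears four different groups, namely the aryl ring, hydrogen, N8 and C2, and the product is drawn with one configuration at this centre. The aryl ring and its chlorine take part in none of these changes. At the transition state the reacting atoms form a ring of six atoms, running C5, C2, C4, O9, C3, N8. How high is that saddle point?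

Each number in a solvent rests on single points at the gas-phase geometries, in electronic energy at B3LYP-D3(BJ)/def2-SVP, and is set against the gas phase; the barrier is counted from the minimum at the reactant end of the path; up to 0.5 kcal/mol counts as about the same. For this step the calculation gives a barrier of 13.2 kcal/mol in the gas phase. The conductor-like model lowers the barrier by 2.2 kcal/mol in acetonitrile and lowers it by 1.1 kcal/mol in toluene. SMD lowers the barrier by 2.3 kcal/mol in acetonitrile and lowers it by 0.9 kcal/mol in toluene. Which of the two continuum models is used, the conductor-like one or SMD, moves the barrier by no more than 0.5 kcal/mol for either solvent. Charges are IAO charges. The labelled atoms are the three chain carbons C5, C2 and C4 and the atoms N8, C3 and O9 of the cyano group and its oxygen; at them N8-C5 forms, O9-C4 breaks, C3-O9 rises to a double bond, C4-C2 rises to a double bond, C2-C5 drops to a single bond and N8-C3 drops to a double bond. Signs aside, the labelled atoms bear 0.24 e more charge at the transition state than at the reactant end of the path. Of every 100 steps computed alike whose labelled atoms bear over 0.10 e more charge, signs aside, at the transition state, acetonitrile in the conductor-like model lowers the barrier in 64, leaves it about the same in 20 and raises it in 16: this step is one of the 64 with the lower barrier; in SMD acetonitrile lowers this step's barrier.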